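`c1ccc([C:3]([CH:8]=[CH2:1])=[CH2:7])cc1.N#C[C:6]#[CH:9]`

In every member of this series the group that varies sits on C3, an inner carbon of the diene, with C7 and C8 as its neighbours. The diene reacts through its outer carbons, C1 and C7, and its partner is always the same alkyne, whose C6 bears a cyano group and whose C9 bears hydrogen. The phenyl member can stand for all eleven: `c1ccc([C:3]([CH:8]=[CH2:1])=[CH2:7])cc1.N#C[C:6]#[CH:9]>>N#C[C:6]1=[CH:9][CH2:1][CH:8]=[C:3](c2ccccc2)[CH2:7]1`.

Two bonds form, C1-C9 and C7-C6, and the reacting atoms make up a ring of six atoms at the transition state. C1-C8 and C3-C7 drop to single bonds, C8-C3 rises to a double bond, and C9-C6 is drawn as a double bond in the product. In that product, `N#C[C:6]1=[CH:9][CH2:1][CH:8]=[C:3](c2ccccc2)[CH2:7]1`, the group still stands on C3, which is bonded to C7, one end of the new bond C7-C6.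

As drawn, the members sort by the atom that joins the group to C3. Carbon does so in the phenyl, 4-methoxyphenyl, cyano, trifluoromethyl, methyl, propyl and tert-butyl members, silicon in the trimethylsilyl member, oxygen in the acetoxy member, and a halogen in the chloro and fluoro members. The dienes `C=CC(=C)F` and `C=CC(=C)C(C)(C)C` are two examples. How high is the barrier for each group, and which other quantity changes with it?

Here the level is ωB97M-V/def2-TZVP//B3LYP-D3(BJ)/def2-SVP in the gas phase, energies are told in electronic energy and a barrier is measured from the separated molecules, save where something else is named. Taking the phenyl and cyano groups as a pair, the barrier in electronic energy above the separated molecules at ωB97M-V/def2-TZVP//B3LYP-D3(BJ)/def2-SVP in the gas phase for the phenyl member, 18.3 kcal/mol, is lower than that for the cyano member, 20.5 kcal/mol. For the trifluoromethyl and chloro groups, the barrier in electronic energy above the separated molecules at ωB97M-V/def2-TZVP//B3LYP-D3(BJ)/def2-SVP in the gas phase for the chloro member, 20.5 kcal/mol, is higher than that for the trifluoromethyl member, 18.8 kcal/mol. With the 4-methoxyphenyl and trimethylsilyl groups, the barrier in electronic energy above the separated molecules at ωB97M-V/def2-TZVP//B3LYP-D3(BJ)/def2-SVP in the gas phase for the 4-methoxyphenyl member, 17.6 kcal/mol, and that for the trimethylsilyl member, 17.7 kcal/mol, are about the same. The propyl and acetoxy groups give the next pair: the barrier in electronic energy above the separated molecules at ωB97M-V/def2-TZVP//B3LYP-D3(BJ)/def2-SVP in the gas phase for the propyl member, 18.2 kcal/mol, and that for the acetoxy member, 18.6 kcal/mol, are about the same. Between the fluoro and methyl groups, the barrier in electronic energy above the separated molecules at ωB97M-V/def2-TZVP//B3LYP-D3(BJ)/def2-SVP in the gas phase for the methyl member, 20.0 kcal/mol, is lower than that for the fluoro member, 21.4 kcal/mol. The lowest barrier in electronic energy above the separated molecules at ωB97M-V/def2-TZVP//B3LYP-D3(BJ)/def2-SVP in the gas phase in the series is 16.5 kcal/mol, for the tert-butyl member. These values span a range of 4.9 kcal/mol between the lowest and the highest value of the barrier in electronic energy above the separated molecules at ωB97M-V/def2-TZVP//B3LYP-D3(BJ)/def2-SVP in the gas phase in the series.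

The atom that carries the group is the place to begin the search. By bond order is meant the Wiberg bond order in the IAO basis, by charge the IAO charge, at B3LYP-D3(BJ)/def2-SVP. The charge on C3 differs from group to group: in rising order of the charge on C3 at the reactant end of the path: the trimethylsilyl member, -0.26 e; the trifluoromethyl member, -0.05 e, and the cyano member, -0.03 e, about the same; the 4-methoxyphenyl member, 0.01 e, and the chloro member, 0.01 e, and the phenyl member, 0.01 e, and the tert-butyl member, 0.01 e, and the propyl member, 0.02 e, and the methyl member, 0.03 e, about the same; the acetoxy member, 0.20 e; the fluoro member, 0.29 e. Across the series the barrier in electronic energy above the separated molecules at ωB97M-V/def2-TZVP//B3LYP-D3(BJ)/def2-SVP in the gas phase shows no usable straight-line relation with the charge on C3 at the reactant end of the path.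

The next quantity is the progress of the two new bonds at the saddle point. How far has each of them come? The transition state is early in all eleven members. The optimised structure has C1-C9 at 2.14 Å and C7-C6 at 2.49 Å at the transition state of the tert-butyl member, and at the transition state of the tert-butyl member, C7-C6 is less advanced than C1-C9. C1-C9 at the transition state of the fluoro member, 2.12 Å, is shorter than C7-C6, 2.52 Å, and at the transition state of the fluoro member, C7-C6 is less advanced than C1-C9. For the cyano group, C1-C9 stands at 33% of its change in bond order at the transition state of the cyano member, and C7-C6 stands at 22% of its change in bond order.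

Now the reaction energies of the ring closure. The calculation gives a reaction energy for the tert-butyl member of -70.8 kcal/mol in electronic energy between the separate, relaxed molecules of the two sides at ωB97M-V/def2-TZVP//B3LYP-D3(BJ)/def2-SVP in the gas phase. Beside it stands a reaction energy for the phenyl member of -69.3 kcal/mol in electronic energy between the separate, relaxed molecules of the two sides at ωB97M-V/def2-TZVP//B3LYP-D3(BJ)/def2-SVP in the gas phase. Next comes a reaction energy for the fluoro member of -67.7 kcal/mol in electronic energy between the separate, relaxed molecules of the two sides at ωB97M-V/def2-TZVP//B3LYP-D3(BJ)/def2-SVP in the gas phase. Does the reaction energy go along with the barrier here? Among the eleven members, in every pair that differs in both, the lower barrier in electronic energy above the separated molecules at ωB97M-V/def2-TZVP//B3LYP-D3(BJ)/def2-SVP in the gas phase goes with the lower reaction energy between the separate, relaxed molecules of the two sides; in thirteen further pairs the barrier differs though the reaction energy does not.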